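A: The step as drawn is `C/[N:1]=[C:8](\C)[O:4][c:6]1ccccc1C1CC1>>C[N:1]([C:8](C)=[O:4])[c:6]1ccccc1C1CC1`. On the left, N1 carries a methyl group and stands double-bonded to C8. C8 carries a second methyl group and O4, and O4 links C8 to C6, a carbon of the benzene ring. The ring carbon next to C6 bears a cyclopropyl group.

B: So the reacting atoms sit in a chain: N1, C8, O4, C6. What stands at the ends of it?

A: At one end the methyl group on N1, at the other the aryl ring, with the cyclopropyl group beside the point of attachment.

B: And on the right?

A: C6 is bonded to N1. N1 now holds three carbons: its methyl group, C8 and C6. O4 has lost its link to the ring and stands on C8 alone, as a carbonyl oxygen. An imidate has become a tertiary amide.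

B: Does any other part of the molecule change as drawn?

A: The three-membered ring of the cyclopropyl group is intact on both sides, and it stays on the same ring carbon next to C6. The methyl group on C8 stays there as well, and so does the one on N1.

B: Is anything added or lost?

A: The two sides hold the same atoms, so this is one molecule rearranging. C6 starts on O4 and ends on N1, and both of those atoms are attached to C8, so the aryl ring passes from one end of a three-atom unit to the other.

B: What does the ring carbon give up and take on?

A: It gives up oxygen and takes on nitrogen, while its two neighbours in the ring stay bonded to it.

B: How high is the barrier to that shift?

A: Each number in a solvent rests on single points at the gas-phase geometries, in electronic energy at B3LYP-D3(BJ)/def2-SVP, and is set against the gas phase; the barrier is counted from the minimum at the reactant end of the path; up to 0.5 kcal/mol counts as about the same. The calculation finds a barrier of 41.3 kcal/mol in the gas phase.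

B: In acetonitrile the conductor-like model lowers the barrier by 1.8 kcal/mol and SMD lowers it by 2.2 kcal/mol.

A: In toluene the conductor-like model lowers the barrier by 0.9 kcal/mol and SMD lowers it by 1.5 kcal/mol.

B: Of the two solvents in the conductor-like model, acetonitrile gives the lower barrier, by 0.9 kcal/mol.

A: Charges are IAO charges.

B: The labelled atoms are N1, the nitrogen bearing a methyl group; C8, the carbon bearing the other methyl group; O4, the oxygen; and C6, the ring carbon: C6-N1 forms, C6-O4 breaks, O4-C8 rises to a double bond and C8-N1 drops to a single bond.

A: Signs aside, the labelled atoms bear about as much charge at the transition state as at the reactant end of the path.

B: Take 100 steps computed alike whose labelled atoms bear about as much charge, signs aside, at the transition state: acetonitrile in the conductor-like model lowers the barrier in 46 of them, leaves it about the same in 36 and raises it in 18; this step is among the 46 with the lower barrier; in SMD acetonitrile lowers this step's barrier.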